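Bonds to make and break in `CC(C)(C)C[CH2:9][C:6](=O)[CH:8]=[N+:1]=[N-:2]>>CC(C)(C)C[CH2:9][CH:8]=[C:6]=O.[N:1]#[N:2]`: C9-C8 forms, C9-C6 breaks, C8-N1 breaks. Left side is the diazo ketone `CC(C)(C)CCC(=O)C=[N+]=[N-]`; right side is the ketene `CC(C)(C)CCC=C=O` plus dinitrogen, `N#N`. The step drawn here, read from left to right, is a Wolff rearrangement.

Go through the reactant atom by atom. C6 is the carbonyl carbon: it bears the oxygen, C8 and C9. C8 bears one hydrogen and the diazo group, with N1 as the atom bonded to it and N2 at the end of the group. As drawn, N1 carries the formal plus charge and N2 the formal minus charge. C9 is a methylene carbon with two hydrogens, bonded to C6 on one side and to a second methylene on the other. That second methylene bears a tert-butyl group, which puts the tert-butyl group one methylene away from C9. Eight carbons on the left, eight on the right.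

Now what moves. C9 takes its whole tail with it, from C6 over to the neighbouring C8. C8 swaps N1 for C9 as a partner, and its one hydrogen stays where it is. C9 keeps both hydrogens, and the tail beyond C9 is the same on both sides. C6 ends up bonded to the oxygen and C8 alone. C6-C8 rises to a double bond, which gives the carbon-carbon-oxygen unit of the ketene. The carbon-oxygen double bond at C6 is drawn on both sides. N1-N2 is drawn double on the left and triple on the right, and that molecule leaves with no tie to carbon. Both formal charges are gone on the right.

Tally: one bond forms, two break, and the two others, C6-C8 and N1-N2, change order. Around the reacting atoms, then: one hydrogen on C8, two hydrogens and the alkyl tail on C9, the oxygen on C6. Where between the diazo ketone and the ketene does the saddle point lie, and how does this step stand among others of its class?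

A bond's progress is the share made of its change in Wiberg bond order from end to end of the path; the energies, electronic, in the gas phase, at B3LYP-D3(BJ)/def2-SVP, count from the minimum at the reactant end of the path. This step's barrier is 43.7 kcal/mol and its reaction energy -22.7 kcal/mol. The saddle point in numbers: C9-C8 2.22 Å (bond order 0.18), C9-C6 1.59 Å (bond order 0.81) and C8-N1 2.18 Å (bond order 0.22). At the saddle point the three forming and breaking bonds have come 39% of their way on the mean; its class, 90 steps computed alike, has a median of 40%, with eight of ten from 39% to 41%: this step lies at the lower edge of that span, within a point of its end. Cut in two at their median reaction energy, -23.2 kcal/mol, these steps stand so: the more downhill half has its saddle points at a median of 40%, the other half at 40%: within a point of each other: in this class the two halves do not part; this step is of the less downhill half. Three classes computed alike, in the order of their median reaction energies, each with that median and with the median of how far the bonds have come at its saddle points: 145 steps of the kind a 1,3-dipolar cycloaddition of an azide to an alkyne: -66.6 kcal/mol, 22%; this step's own class, 90 steps: -23.2 kcal/mol, 40%; 143 steps of the kind a [2+2] cycloreversion of a beta-lactone to a ketene and a carbonyl compound: +25.4 kcal/mol, 62%. Within one point of the median of this step's class: there lie eight of ten or more of its steps, and so much a next step of the class has to allow for. On the same geometries the more reliable ωB97M-V/def2-TZVP gives this step a barrier of 33.5 kcal/mol and a reaction energy of -33.2 kcal/mol. At ωB97M-V/def2-TZVP the median reaction energy for this step's class would be about -33 kcal/mol in place of -23.2 kcal/mol.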